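The bonds that have to break in `COc1ccc([C:6]2=[CH:5][C@@H:4](C)[C:7](=O)[O:3][CH2:1]2)cc1>>COc1ccc([C:6](/[CH:5]=[CH:4]/C)=[CH2:1])cc1.O=[C:7]=[O:3]` are C4-C7 and C1-O3, and what has to be made are three double bonds between atoms that are already joined. Which ones? C4-C5 rises to a double bond, C6-C1 rises to a double bond, and O3-C7 rises to a double bond, while C5-C6 drops to a single bond.

Now read the reactant for yourself. In `COc1ccc([C:6]2=[CH:5][C@@H:4](C)[C:7](=O)[O:3][CH2:1]2)cc1` you can walk round a ring of six atoms: C1, O3, C7, C4, C5, C6 and back to C1. C1 is a methylene group between O3 and C6. O3 and C7 belong to the ester group, and C7 also carries the carbonyl oxygen, the one oxygen in the ring ester that bears no label. C4 carries a hydrogen and a methyl group and is a stereocentre. C5 carries one hydrogen, C6 carries the methoxyphenyl group, and these two atoms share the ring's double bond.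

What do you notice when you hold that ring against the list of changes? Every one of its six bonds changes, all in the same step.

What comes off? C7 leaves with O3 and the carbonyl oxygen, and that unit is carbon dioxide, `O=C=O`. What stays behind? C1, C6, C5 and C4 form an open chain, the diene `[CH2:1]=[C:6](/[CH:5]=[CH:4]/C)c1ccc(OC)cc1`. C1 ends as a terminal methylene group, C6 keeps the methoxyphenyl group, and C4 is no longer a stereocentre. Its methyl group is drawn trans to C6.

How high is the pass between the ring and these two products?

Energies are electronic, at B3LYP-D3(BJ)/def2-SVP; the barrier is counted from the minimum at the reactant end of the path; each number in a solvent rests on single points at the gas-phase geometries and is set against the gas phase; 0.5 kcal/mol or less counts as about the same.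

For this extrusion of carbon dioxide the calculation arrives at a barrier of 39.5 kcal/mol in the gas phase.

The conductor-like model lowers the barrier by 1.5 kcal/mol in acetonitrile and lowers it by 0.8 kcal/mol in toluene.

SMD lowers the barrier by 1.0 kcal/mol in acetonitrile and lowers it by 0.3 kcal/mol in toluene: the second counts as about the same as in the gas phase.

Which of the two continuum models is used, the conductor-like one or SMD, moves the barrier by no more than 0.5 kcal/mol for either solvent.

By charge is meant the IAO charge.

The labelled atoms are the ring atoms of the reactant as drawn, C1, O3, C7, C4, C5 and C6: C4-C7 and C1-O3 break, C4-C5, C6-C1 and O3-C7 rise to double bonds, and C5-C6 drops to a single bond.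

At the transition state the labelled atoms bear about as much charge, signs aside, as at the reactant end of the path.

Take 100 steps computed alike whose labelled atoms bear about as much charge, signs aside, at the transition state: acetonitrile in the conductor-like model lowers the barrier in 51 of them, leaves it about the same in 33 and raises it in 16; this step is among the 51 with the lower barrier; in SMD acetonitrile lowers this step's barrier.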